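At the reactant end of the path two molecules lie side by side with every bond as drawn: `CC(=O)[C:1]#[N+:6][O-:7]` and `O=[N+]([O-])[CH:3]=[CH2:9]`. In the first, C1 carries an acetyl group and is triply bonded to N6, which bears a formal positive charge; O7, bonded to N6, bears the formal negative charge. In the second, C3 carries the nitro group and is doubly bonded to the methylene carbon C9.

The product is `CC(=O)[C:1]1=[N:6][O:7][C@H:3]([N+](=O)[O-])[CH2:9]1`, a ring of five atoms. Reading it against the starting structures tells which bonds must change. C1-C9 forms, and O7-C3 forms. C1-N6 drops to a double bond, and C9-C3 drops to a single bond. The nitro group ends up on the ring carbon next to the ring oxygen, and the acetyl group stays on C1. At the transition state the reacting atoms form a ring of five atoms.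

Three things are open. How high is the climb? Where on the path does the transition state lie? Do the two new bonds close together or one after the other?

To follow the bonds a measure is needed: the bond orders are of Wiberg's kind, in the IAO basis. For the heights, energies are given in electronic energy at B3LYP-D3(BJ)/def2-SVP in the gas phase, unless something else is named, and a barrier is counted from the complex of the two partners.

What do the two gaps between the molecules look like near the start of the stretch? The pairs to look at are the acetyl-bearing carbon with the methylene carbon, and the oxygen with the nitro-bearing carbon. In the calculation, 3% into the stretch of the path in which the bonds change, the electronic energy at B3LYP-D3(BJ)/def2-SVP in the gas phase stands at 7.7 kcal/mol above the complex of the two partners; C1-C9 is 2.50 Å long (bond order 0.07), O7-C3 is 2.74 Å long (0.04).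

Where is the top of the path? Computed along the same coordinate, the transition state lies at 29% of the stretch of the path in which the bonds change. The shape of the profile is settled too: the path has a single stage.

How high is that top? The saddle point stands for a barrier of 12.0 kcal/mol in electronic energy above the complex of the two partners at B3LYP-D3(BJ)/def2-SVP in the gas phase. A single-point energy on the same geometries yields a barrier of 14.4 kcal/mol in electronic energy above the complex of the two partners at ωB97M-V/def2-TZVP//B3LYP-D3(BJ)/def2-SVP in the gas phase.

Beyond the top, the same two contacts are the thing to watch, now in the middle of the stretch, along with the energy relative to the starting complex. There, 50% into the stretch of the path in which the bonds change, the electronic energy at B3LYP-D3(BJ)/def2-SVP in the gas phase stands at 5.2 kcal/mol above the complex of the two partners; C1-C9 is 1.82 Å long (bond order 0.67), O7-C3 is 2.31 Å long (0.36).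

What remains is the question of sequence for the two ring-closing bonds. Each bond can be asked where it passes the midpoint of its own change. For the carbon-carbon contact, C1-C9 reaches half of its change at 40% of the stretch of the path in which the bonds change. For the oxygen-carbon contact, O7-C3 reaches half of its change at 62% of that stretch. As for the sequence over the whole stretch, along the path O7-C3 lags behind C1-C9.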